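What sits on the reacting atoms? The diene `C/[CH:6]=[CH:9]/[CH:4]=[CH:2]/Cl` carries a substituent at each end: C6 bears a methyl group and C2 bears a chlorine atom, while C9 and C4 between them bear only hydrogen. The aldehyde `N#Cc1cccc([CH:7]=[O:1])c1` has its carbonyl carbon C7 double-bonded to O1. C7 also carries a benzene ring, and that ring has a cyano group in the meta position.

Which bonds can form? The two ends of the diene can meet the two carbonyl atoms in two ways. One pairing joins C6 to C7 and C2 to O1, drawn here for path 2: `C/[CH:6]=[CH:9]/[CH:4]=[CH:2]/Cl.N#Cc1cccc([CH:7]=[O:1])c1>>C[C@H:6]1[CH:9]=[CH:4][C@@H:2](Cl)[O:1][C@@H:7]1c1cccc(C#N)c1`. Path 1 makes the same bonds; path 1 is endo and path 2 is exo. The other pairing joins C2 to C7 and C6 to O1, drawn here for path 4: `C/[CH:6]=[CH:9]/[CH:4]=[CH:2]/Cl.N#Cc1cccc([CH:7]=[O:1])c1>>C[C@@H:6]1[CH:9]=[CH:4][C@H:2](Cl)[C@@H:7](c2cccc(C#N)c2)[O:1]1`. Path 3 makes the same bonds; path 3 is endo and path 4 is exo. Each product is a six-membered ring containing O1. In each of them C7-O1 drops to a single bond, C6-C9 and C2-C4 drop to single bonds, and C4-C9 rises to a double bond.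

Which path should have which barrier? The forecaster reasoned that the cyano group would make C7 more electrophilic. It thought that the chlorine lone pair would polarize the diene and leave C6 as the better nucleophile toward C7. The forecaster argued that a chlorine-bearing carbon next to the ring oxygen would add stabilization in paths 1 and 2. The forecaster judged that paths 3 and 4 would lose these effects and would have the higher barriers. The forecaster expected that the endo path would lie below the exo path within each pairing. That would give path 1 the lowest barrier, then path 2, then path 3, with path 4 highest.

Now the four barriers. The level is ωB97M-V/def2-TZVP//B3LYP-D3(BJ)/def2-SVP in the gas phase, the energies are given in electronic energy and a barrier is counted from the separated molecules, unless something else is named. The blind forecast that the barriers would rise in the order path 1, path 2, path 3 and path 4 does not hold: in rising order of the barrier in electronic energy above the separated molecules at ωB97M-V/def2-TZVP//B3LYP-D3(BJ)/def2-SVP in the gas phase: path 3, 20.1 kcal/mol; path 4, 22.8 kcal/mol, and path 1, 23.0 kcal/mol, about the same; path 2, 26.0 kcal/mol.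

How do the two paths of the second pairing compare? Path 3 is favoured over path 4, of the paths computed. Between these two, the barrier in electronic energy above the separated molecules at ωB97M-V/def2-TZVP//B3LYP-D3(BJ)/def2-SVP in the gas phase of path 3 lies 2.7 kcal/mol below that of path 4. Set beside path 1, the barrier in electronic energy above the separated molecules at ωB97M-V/def2-TZVP//B3LYP-D3(BJ)/def2-SVP in the gas phase of path 3 lies 2.9 kcal/mol below that of path 1. Set beside path 2, the barrier in electronic energy above the separated molecules at ωB97M-V/def2-TZVP//B3LYP-D3(BJ)/def2-SVP in the gas phase of path 3 lies 5.9 kcal/mol below that of path 2.

What of the products? In rising order of the reaction energy in electronic energy between the separate, relaxed molecules of the two sides at ωB97M-V/def2-TZVP//B3LYP-D3(BJ)/def2-SVP in the gas phase: path 2, -28.8 kcal/mol; path 3, -26.5 kcal/mol, and path 4, -26.0 kcal/mol, about the same; path 1, -23.2 kcal/mol.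

How far have the new bonds come at the saddle points? The bond orders are of Wiberg's kind, in the IAO basis and the charges are IAO charges, at B3LYP-D3(BJ)/def2-SVP. The transition state is central in all four paths. In rising order of the synchronicity at the transition state: path 1, 0.90, and path 2, 0.92, about the same; path 3, 0.98, and path 4, 1.00, about the same. The two forming bonds have made 43% of their change in bond order on average at the transition state of path 1; the two forming bonds have made 43% of their change in bond order on average at the transition state of path 2. The two forming bonds have made 45% of their change in bond order on average at the transition state of path 3; the two forming bonds have made 44% of their change in bond order on average at the transition state of path 4. At the transition state of path 3, C2-C7 and C6-O1 are about equally far along, and C2-C7 and C6-O1 are about equally far along at the transition state of path 4.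

Where does the charge sit? At the diene ends, the calculation has C6 with a charge of -0.12 e at the transition state of path 1 and C2 with a charge of 0.00 e. The next pair is C6 with a charge of -0.12 e at the transition state of path 2 and C2 with a charge of 0.01 e. The other pairing brings C2 with a charge of -0.16 e at the transition state of path 3 and C6 with a charge of 0.05 e. Its exo partner has C2 with a charge of -0.17 e at the transition state of path 4 and C6 with a charge of 0.06 e. The carbonyl atoms show C7 with a charge of 0.14 e at the transition state of path 1 and O1 with a charge of -0.44 e. In the other pairing they show C7 with a charge of 0.15 e at the transition state of path 3 and O1 with a charge of -0.45 e.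

One more set of barriers remains. The calculation has a barrier of 18.3 kcal/mol in electronic energy above the separated molecules at B3LYP-D3(BJ)/def2-SVP in the gas phase on path 1. Next to it stands a barrier of 21.2 kcal/mol in electronic energy above the separated molecules at B3LYP-D3(BJ)/def2-SVP in the gas phase on path 2. The other pairing shows a barrier of 14.7 kcal/mol in electronic energy above the separated molecules at B3LYP-D3(BJ)/def2-SVP in the gas phase on path 3. Beside that stands a barrier of 17.0 kcal/mol in electronic energy above the separated molecules at B3LYP-D3(BJ)/def2-SVP in the gas phase on path 4.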